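`C[Si](C)(C)[CH:7]=[N+:4]=[N-:2].C[C:5]#[C:3]Br`

As drawn, the diazo carbon C7 carries one hydrogen and a trimethylsilyl group, while the alkyne carbons carry bromine on C3 and a methyl group on C5: `C[Si](C)(C)[CH:7]=[N+:4]=[N-:2].C[C:5]#[C:3]Br>>C[Si](C)(C)[C@H:7]1[N:4]=[N:2][C:5](C)=[C:3]1Br`. The step drawn here, read from left to right, is a 1,3-dipolar cycloaddition of a diazo compound to an alkyne.

The diazo compound, `C[Si](C)(C)[CH:7]=[N+:4]=[N-:2]`, is built on a chain of C7, N4 and N2. Silicon is bonded directly to C7 and carries three methyl groups. N4 bears a formal positive charge and the terminal atom N2 a formal negative charge, and the molecule as a whole is neutral. The alkyne, `C[C:5]#[C:3]Br`, has a triple bond between C3 and C5, and neither of these carbons bears a hydrogen.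

Two bonds form. C7-C3 joins the diazo carbon to the alkyne carbon that bears bromine, and N2-C5 joins the terminal nitrogen to the alkyne carbon that bears the methyl group. Of the two ways of pairing the ends of the two molecules, the one drawn places the carbon with the trimethylsilyl group next to the carbon with bromine. C7-N4 drops to a single bond. C3-C5, a triple bond in the alkyne, is drawn as a double bond in the product. N4-N2 is drawn as a double bond on both sides of the arrow. At the saddle point the reacting atoms form a ring of five atoms.

What is new in the product, `C[Si](C)(C)[C@H:7]1[N:4]=[N:2][C:5](C)=[C:3]1Br`, is the ring closed by C7-C3 and N2-C5. C7 now bears hydrogen, the trimethylsilyl group, N4 and C3, and it is drawn with one configuration. Bromine remains on C3 and the methyl group on C5, while N2 and N4 bear no substituent and no formal charge.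

Both barriers count from the separated molecules, at B3LYP-D3(BJ)/def2-SVP, with geometries and harmonic frequencies of that level, as ideal gases at 298.15 K and 1 atm each; in this class two molecules meet at the saddle point. The Gibbs free energy of activation is the electronic barrier plus the changes in zero-point energy and thermal enthalpy, plus the entropy term, which is minus the temperature times the change in entropy. A correction of +13.0 kcal/mol leads from 12.7 kcal/mol in electronic energy to 25.7 kcal/mol in free energy. By itself the entropy term is +12.5 kcal/mol: two molecules that moved freely are one unit at the saddle point, and that motion is now vibration. In the 227 reactions counted for this class the median correction is +12.8 kcal/mol, four in five from +11.6 kcal/mol to +14.4 kcal/mol; here it lies inside that range. Among these reactions a correction of +12.8 kcal/mol brought the electronic barrier to the one in free energy, within a margin of 1.6 kcal/mol, in at least four cases in five. For this reaction the sum is 25.5 kcal/mol, the computed barrier 25.7 kcal/mol: a gap of 0.2 kcal/mol, inside the margin.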